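The ring in which the bonds change belongs to the step `CC/[CH:2]=[N+:3](/C)[O-:6].CN(C)[CH:9]=[CH2:7]>>CC[C@H:2]1[N:3](C)[O:6][CH2:7][C@@H:9]1N(C)C`: at the transition state it holds five reacting atoms, C2, N3, O6, C7 and C9.

The step drawn here, read from left to right, is a 1,3-dipolar cycloaddition of a nitrone to an alkene.

What do the two sides show? C2 carries the ethyl group and is doubly bonded to N3, which also carries a methyl group and O6. C9 carries the dimethylamino group and is doubly bonded to C7, a methylene end. In the product, C2-C9 and O6-C7 are new bonds. C2-N3 drops to a single bond, and C9-C7 drops to a single bond. The transition state is endo, with the dimethylamino group as the reference group.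

Where do the structures come from? The saddle point and the minima on both sides were optimised at B3LYP-D3(BJ)/def2-SVP, and every other level here is a single point on those structures.

How high is the barrier of this saddle point, and how far does its value differ from level to level? The level is B3LYP-D3(BJ)/def2-SVP in the gas phase, the energies are given in electronic energy and a barrier is counted from the separated molecules, unless something else is named.

What does the dispersion term inside the geometry's own level do to this barrier? In the calculation, at B3LYP-D3(BJ)/def2-SVP, in electronic energy, the D3(BJ) dispersion term lowers the barrier, counted from the separated molecules, by 9.2 kcal/mol.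

Which shift comes with a single point at M06-2X/6-31G(d)? Computed on the same structures, from B3LYP-D3(BJ)/def2-SVP to M06-2X/6-31G(d)//B3LYP-D3(BJ)/def2-SVP the barrier, counted from the separated molecules, moves by 0.2 kcal/mol: the two values count as about the same; both barriers are in electronic energy in the gas phase.

And which shift comes with ωB97X-D/def2-SVP? On those structures again, from B3LYP-D3(BJ)/def2-SVP to ωB97X-D/def2-SVP//B3LYP-D3(BJ)/def2-SVP the barrier, counted from the separated molecules, rises by 2.0 kcal/mol; both barriers are in electronic energy in the gas phase.

With the shifts told, what are the barriers themselves? The starting value, at the level of the optimisation, is a barrier of 17.5 kcal/mol at B3LYP-D3(BJ)/def2-SVP in the gas phase, in electronic energy, above the separated molecules. The three single points come in the same order. The one that sets the dispersion term aside yields a barrier of 26.7 kcal/mol at B3LYP/def2-SVP//B3LYP-D3(BJ)/def2-SVP in the gas phase, in electronic energy, above the separated molecules. The next one yields a barrier of 17.3 kcal/mol at M06-2X/6-31G(d)//B3LYP-D3(BJ)/def2-SVP in the gas phase, in electronic energy, above the separated molecules. The remaining one yields a barrier of 19.5 kcal/mol at ωB97X-D/def2-SVP//B3LYP-D3(BJ)/def2-SVP in the gas phase, in electronic energy, above the separated molecules.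

How far apart do the two ends of the step lie? For the ring product `CC[C@@H]1[C@@H](N(C)C)CON1C`, the calculation arrives at a -20.1 kcal/mol reaction energy at B3LYP-D3(BJ)/def2-SVP in the gas phase, in electronic energy, between the separate, relaxed molecules of the two sides. The single point that sets the dispersion term aside yields a -11.8 kcal/mol reaction energy at B3LYP/def2-SVP//B3LYP-D3(BJ)/def2-SVP in the gas phase, in electronic energy, between the separate, relaxed molecules of the two sides. Next stands a -32.6 kcal/mol reaction energy at M06-2X/6-31G(d)//B3LYP-D3(BJ)/def2-SVP in the gas phase, in electronic energy, between the separate, relaxed molecules of the two sides. Closing the list stands a -27.2 kcal/mol reaction energy at ωB97X-D/def2-SVP//B3LYP-D3(BJ)/def2-SVP in the gas phase, in electronic energy, between the separate, relaxed molecules of the two sides.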